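Which groups sit on the reacting atoms of `COC(OC)[C:2](=[O:4])[CH:8]=[C:3]=[O:7].C[C:1](C(F)(F)F)=[O:5]>>COC(OC)[C:2]1=[CH:8][C:3](=[O:7])[O:5][C@@:1](C)(C(F)(F)F)[O:4]1`? C1 is the carbonyl carbon of trifluoroacetone: it carries a methyl group, a trifluoromethyl group and a double bond to O5. C2 is a carbonyl carbon as well, double-bonded to O4, and it carries the dimethoxymethyl group, a carbon with two methoxy groups on it. Next to C2 stands C8, which bears one hydrogen and is double-bonded to C3. C3 has a second double bond, to O7, and no substituent: it is the middle carbon of a ketene.

What does the product hold that neither reactant has? A ring. The product is a six-membered ring of four carbons and two oxygens. Going round it from C2, the atoms are C8, C3, O5, C1 and O4, and O4 is bonded back to C2.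

Which new bonds make that ring? Two bonds form, O4-C1 and C3-O5, and each joins an oxygen of one molecule to a carbon of the other. Every atom of both reactants stands in the product, and nothing is lost from either.

Where do the double bonds stand at the end? Four double bonds are drawn on the reactant side and two on the product side. One of the two lies inside the ring, between C2 and C8, and C2 keeps the dimethoxymethyl group. The other lies outside the ring, between C3 and O7, which makes C3 the carbonyl carbon of a cyclic ester. C1 now has four single bonds, to the methyl group, the trifluoromethyl group, O4 and O5, and it is drawn as a stereocentre.

No structure was relaxed in a solvent: each number there rests on single points at the gas-phase geometries and is set against the gas phase; energies are electronic, at B3LYP-D3(BJ)/def2-SVP, the barrier counted from the complex of the two partners; 0.5 kcal/mol or less counts as about the same.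

The calculation finds a barrier of 7.7 kcal/mol in the gas phase.

In acetonitrile the conductor-like model raises the barrier by 0.3 kcal/mol and SMD leaves it unchanged to the tenth of a kcal/mol: both count as about the same as in the gas phase.

In toluene the conductor-like model raises the barrier by 0.2 kcal/mol and SMD leaves it unchanged to the tenth of a kcal/mol: both count as about the same as in the gas phase.

Acetonitrile and toluene leave the barrier about where the other does, 0.1 kcal/mol apart, both in the conductor-like model.

The charges are IAO charges.

The labelled atoms are C1 and O5 of the trifluoroacetone carbonyl and C2, O4, C8, C3 and O7 of the ketene chain: O4-C1 and C3-O5 form, C2-C8 rises to a double bond, O4-C2, C8-C3 and C1-O5 each drop to a single bond, and C3-O7 is drawn double on both sides.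

The labelled atoms bear about as much charge, whatever its sign, at the transition state as at the reactant end of the path.

Take 100 steps computed alike whose labelled atoms bear about as much charge, signs aside, at the transition state: acetonitrile in the conductor-like model lowers the barrier in 47 of them, leaves it about the same in 35 and raises it in 18; this step is among the 35 with about the same barrier; in SMD acetonitrile leaves this step's barrier about the same.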